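From `Cl[C:9]1=[CH:5][CH:3]=[CH:8]C1.N#C[C:2]#[CH:6]>>N#C[C:2]1=[CH:6][C@@H:8]2C[C@@:9]1(Cl)[CH:5]=[CH:3]2`, two bonds have to form, C9-C2 and C8-C6, and none has to break outright. As drawn, from left to right, this step is a Diels-Alder reaction with an alkyne as the dienophile. The diene is `Cl[C:9]1=[CH:5][CH:3]=[CH:8]C1`, a cyclopentadiene: a five-membered ring of C9, C5, C3, C8 and an unlabelled methylene, with its double bonds at C9-C5 and C3-C8. Chlorine sits on C9 and a hydrogen on C8, and these two carbons are the diene ends. The dienophile is `[CH:6]#[C:2]C#N`, with its triple bond at C2-C6, the cyano group on C2 and a hydrogen on C6. The new bond C9-C2 joins the chlorine-bearing carbon to the cyano-bearing carbon, and the new bond C8-C6 joins the two carbons that bear hydrogen. Within the old diene, C9-C5 drops to a single bond, C3-C8 drops to a single bond, and C5-C3 rises to a double bond. C2-C6 is a double bond on the product side. The product, `N#C[C:2]1=[CH:6][C@H:8]2[CH:3]=[CH:5][C@:9]1(Cl)C2`, is a bicycle of seven carbons: a six-membered ring of C9, C2, C6, C8, C3 and C5, with the methylene as a one-carbon bridge between C8 and C9. C8 and C9 are the bridgeheads, and both are drawn as stereocentres. By reaction energy is meant the difference between the separate, relaxed molecules of the two sides; both levels are run on one set of geometries, from B3LYP-D3(BJ)/def2-SVP; electronic energies in the gas phase are used throughout. The reaction energy of this step is -37.1 kcal/mol at B3LYP-D3(BJ)/def2-SVP, -30.9 kcal/mol at B3LYP-D3(BJ)/def2-TZVP; the shift is +6.2 kcal/mol. For this class (121 counted steps), the same change of level shifts the reaction energy by +5.7 kcal/mol in the median, by +4.9 kcal/mol to +8.3 kcal/mol in eight of ten; this step, one of those counted, lies inside that span. As to a further step of the class, its reaction energy at B3LYP-D3(BJ)/def2-SVP plus 5.7 kcal/mol stands for the one at B3LYP-D3(BJ)/def2-TZVP; 2.6 kcal/mol is the margin, that span's farthest reach from its median; such a margin covers the move from one level to the other and says nothing of the error left at the second. Worked on this step, -37.1 kcal/mol plus 5.7 kcal/mol makes -31.4 kcal/mol, where B3LYP-D3(BJ)/def2-TZVP gives -30.9 kcal/mol; the difference, 0.5 kcal/mol, is inside the margin.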